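I read the drawing before anything else. One partner is `C#[N+][NH-]`, the same in both reactions. The other is `CC#CCc1ccccc1` in the benzyl member and `CC#CC1OCCO1` in the 1,3-dioxolan-2-yl member. I write the benzyl reaction out in full: `[CH:5]#[N+:6][NH-:2].C[C:4]#[C:7]Cc1ccccc1>>C[c:4]1[cH:5][n:6][nH:2][c:7]1Cc1ccccc1`. C5 bonds to C4, the alkyne carbon with the methyl group. N2 bonds to C7, the alkyne carbon with the varied group. The product ring has five atoms. So the change sits directly on a reacting atom, on C7. The methyl group on C4 stays the same.

Now I ask what the swap should do. The forecaster expected the 1,3-dioxolan-2-yl group to pull electron density from C7. That pull should make the triple bond a better partner for the other molecule. The forecaster judged the benzyl group a weakly donating alkyl substituent. It expected the benzyl complex to be somewhat deeper, and that would raise a barrier counted from it. The forecaster expected the 1,3-dioxolan-2-yl member to have the lower barrier, and it guessed a figure for the gap.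

I need a convention before any energy: the setting, unless another is named: electronic energy, ωB97M-V/def2-TZVP//B3LYP-D3(BJ)/def2-SVP, the gas phase, with a barrier measured from the complex of the two partners. On the order of the two barriers, the blind forecast that the 1,3-dioxolan-2-yl member would have the lower barrier holds: the barrier in electronic energy above the complex of the two partners at ωB97M-V/def2-TZVP//B3LYP-D3(BJ)/def2-SVP in the gas phase for the 1,3-dioxolan-2-yl member, 15.2 kcal/mol, is lower than that for the benzyl member, 16.5 kcal/mol. The blind forecast of 1.2 kcal/mol for the gap by which the 1,3-dioxolan-2-yl member would lie below the other, both barriers taken in electronic energy above the complex of the two partners at ωB97M-V/def2-TZVP//B3LYP-D3(BJ)/def2-SVP in the gas phase, came out 0.1 kcal/mol too small, which counts as a hit. In the calculation, the barrier in electronic energy above the complex of the two partners at ωB97M-V/def2-TZVP//B3LYP-D3(BJ)/def2-SVP in the gas phase of the 1,3-dioxolan-2-yl member lies 1.3 kcal/mol below that of the benzyl member.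

Now I go to the transition states. Bond orders are Wiberg bond orders in the IAO basis, at B3LYP-D3(BJ)/def2-SVP. The bond at the changed atom is N2-C7, so I look there. Its partner bond is C5-C4, at the methyl end. I take the two bonds in both members at once. The two members are about the same in the mean share of their change in bond order that the two forming bonds have made, the share of its change in bond order that C5-C4 has made and the share of its change in bond order that N2-C7 has made, all at the transition state.

Next I take each member alone. At the transition state of the benzyl member, C5-C4 and N2-C7 are about equally far along. The same question goes to the other member. At the transition state of the 1,3-dioxolan-2-yl member, C5-C4 and N2-C7 are about equally far along.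

Where on the path do the saddle points lie? The transition state is early in both members.

How evenly do the two forming bonds change? The synchronicity at the transition state of the benzyl member, 0.91, is smaller than that at the transition state of the 1,3-dioxolan-2-yl member, 0.98.

Now I go to the end of the path, where the five-membered ring stands closed. The reaction energy in electronic energy between the minima at the two ends of the path at ωB97M-V/def2-TZVP//B3LYP-D3(BJ)/def2-SVP in the gas phase for the 1,3-dioxolan-2-yl member, -104.9 kcal/mol, is lower than that for the benzyl member, -102.7 kcal/mol.

One more pair of barriers closes my check. The benzyl member comes to a 15.1 kcal/mol barrier in electronic energy above the complex of the two partners at B3LYP-D3(BJ)/def2-SVP in the gas phase for the benzyl member. The 1,3-dioxolan-2-yl member comes to a 15.4 kcal/mol barrier in electronic energy above the complex of the two partners at B3LYP-D3(BJ)/def2-SVP in the gas phase for the 1,3-dioxolan-2-yl member.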